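Here is the step on the board: `CC[C:4]#[N+:1][N-:9]C.c1ccc([N:6]=[C:8]=[S:2])cc1>>CC[c:4]1[n:1][n:9](C)/[c:8](=[N:6]/c2ccccc2)[s:2]1`. Two bonds have to be made, C4-S2 and N9-C8, and no bond is drawn as breaking outright. The carbon C4 of one molecule meets the sulfur S2 of the other, and the nitrogen N9 meets the central carbon C8. On the way, S2-C8 drops to a single bond, and C4-N1, a triple bond on the left, ends up inside the ring on the right. The product carries a five-membered ring. The ethyl group stays on C4, the methyl group stays on N9, and the phenyl group stays on N6, outside the ring.

As drawn, from left to right, this step is a 1,3-dipolar cycloaddition of a nitrile imine to an isothiocyanate.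

Now we want a number for the climb to the saddle point, and the word barrier needs care, since one saddle point can be quoted as several numbers, all correct. How high is it in the convention we take as home? How far does it move when the same structures go to other methods? And what happens when a continuum surrounds them?

We fix the convention now: the level is ωB97M-V/def2-TZVP//B3LYP-D3(BJ)/def2-SVP in the gas phase, the energies are given in electronic energy and a barrier is counted from the separated molecules, unless something else is named. The calculation arrives at a barrier of 5.6 kcal/mol at ωB97M-V/def2-TZVP//B3LYP-D3(BJ)/def2-SVP in the gas phase, in electronic energy, above the separated molecules.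

Next we keep the structures and change only the method. Level after level on the same structures (the saddle point and the minima on both sides, from B3LYP-D3(BJ)/def2-SVP), the barrier in electronic energy above the separated molecules in the gas phase reads 2.6 kcal/mol at B3LYP-D3(BJ)/def2-SVP, 6.0 kcal/mol at B3LYP-D3(BJ)/def2-TZVP, 5.1 kcal/mol at ωB97X-D/def2-SVP, 8.6 kcal/mol at ωB97X-D/def2-TZVP and 5.6 kcal/mol at ωB97M-V/def2-TZVP. We can set these entries against the method that produced the geometry. Staying with that geometry, from B3LYP-D3(BJ)/def2-SVP to B3LYP-D3(BJ)/def2-TZVP//B3LYP-D3(BJ)/def2-SVP the barrier, counted from the separated molecules, rises by 3.4 kcal/mol; both barriers are in electronic energy in the gas phase. Next along the row, from B3LYP-D3(BJ)/def2-SVP to ωB97X-D/def2-SVP//B3LYP-D3(BJ)/def2-SVP the barrier, counted from the separated molecules, rises by 2.5 kcal/mol; both barriers are in electronic energy in the gas phase. The third shift goes on the board as well: from B3LYP-D3(BJ)/def2-SVP to ωB97X-D/def2-TZVP//B3LYP-D3(BJ)/def2-SVP the barrier, counted from the separated molecules, rises by 6.0 kcal/mol; both barriers are in electronic energy in the gas phase.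

Now we surround the same structures with a continuum. At B3LYP-D3(BJ)/def2-SVP, in electronic energy, a conductor-like polarizable continuum model of acetonitrile in place of the gas phase moves the barrier, counted from the separated molecules, by 0.7 kcal/mol: the two values count as about the same. Beside it we write the second model: at B3LYP-D3(BJ)/def2-SVP, in electronic energy, the SMD (solvation model based on density) continuum model of acetonitrile in place of the gas phase moves the barrier, counted from the separated molecules, by 0.6 kcal/mol: the two values count as about the same. We change the solvent and go through both models again. At B3LYP-D3(BJ)/def2-SVP, in electronic energy, a conductor-like polarizable continuum model of toluene in place of the gas phase moves the barrier, counted from the separated molecules, by 0.4 kcal/mol: the two values count as about the same. Then comes its partner entry: at B3LYP-D3(BJ)/def2-SVP, in electronic energy, the SMD (solvation model based on density) continuum model of toluene in place of the gas phase moves the barrier, counted from the separated molecules, by 0.6 kcal/mol: the two values count as about the same.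

Where does the step lead? The path shows a reaction energy of -51.4 kcal/mol at B3LYP-D3(BJ)/def2-SVP in the gas phase, in electronic energy, between the minima at the two ends of the path. The path also shows a reaction energy of -61.0 kcal/mol at ωB97M-V/def2-TZVP//B3LYP-D3(BJ)/def2-SVP in the gas phase, in electronic energy, between the minima at the two ends of the path.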